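The forecaster thought first of the dipole in these structures and of its high reactivity. The step in question is `C/[N+:7]([CH2-:8])=[CH:1]\C#N.CC(=O)N[CH:6]=[CH2:4]>>CC(=O)N[C@@H:6]1[C@@H:1](C#N)[N:7](C)[CH2:8][CH2:4]1`. The step drawn here, read from left to right, is a 1,3-dipolar cycloaddition of an azomethine ylide to an alkene. Partner A is `[CH2-:8]/[N+:7](C)=[CH:1]/C#N`, which bears C1, N7 and C8, and partner B is `[CH2:4]=[CH:6]NC(C)=O`, which bears C4 and C6. The drawn structures settle the connectivity. The cyano group stands on C1, the methyl group on N7 and the acetamido nitrogen on C6, while C8 and C4 are methylene ends. In the product, C1-C6 and C8-C4 are new bonds that close a ring through N7.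

The forecaster reasoned that the cyano group should drain charge from C1 and leave C8 as the nucleophilic end of the dipole. It expected C4 to be the nucleophilic end of the alkene. The forecaster argued that the pairing of C8 with C4 should give only a moderate orbital match. It reasoned that the reactive dipole should hold the barrier down. It expected the mismatch and the bringing of the acetamido and cyano groups into one ring to push the barrier up somewhat. The forecaster expected C8-C4 to be the shorter forming bond at the transition state, since C8 should carry the most charge and both of its ends should be free of substituents. The bond C1-C6 between the two substituted carbons should be the longer. The forecaster pictured both forming bonds as still long and the transition state as early.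

The computed frontier orbitals of the separate molecules offer a starting point. Partner A has the HOMO of partner A at -5.3 eV at B3LYP-D3(BJ)/def2-SVP and the LUMO of partner A at -1.5 eV at B3LYP-D3(BJ)/def2-SVP. Partner B has the HOMO of partner B at -6.3 eV at B3LYP-D3(BJ)/def2-SVP and the LUMO of partner B at -0.2 eV at B3LYP-D3(BJ)/def2-SVP. Across the pair, the two possible orbital pairings come to a gap of 5.0 eV from the HOMO of partner A to the LUMO of partner B at B3LYP-D3(BJ)/def2-SVP and a gap of 4.8 eV from the HOMO of partner B to the LUMO of partner A at B3LYP-D3(BJ)/def2-SVP.

How high is the climb to the transition state? Barriers are counted from the separated molecules; unless something else is named they are given in electronic energy, in the gas phase, at ωB97M-V/def2-TZVP//B3LYP-D3(BJ)/def2-SVP. The calculation arrives at a barrier in electronic energy above the separated molecules at ωB97M-V/def2-TZVP//B3LYP-D3(BJ)/def2-SVP in the gas phase that comes to 2.0 kcal/mol. The blind forecast of 13.0 kcal/mol for the barrier in electronic energy above the separated molecules at ωB97M-V/def2-TZVP//B3LYP-D3(BJ)/def2-SVP in the gas phase came out 11.0 kcal/mol too high. The whole step carries a reaction energy of -62.6 kcal/mol in electronic energy between the separate, relaxed molecules of the two sides at ωB97M-V/def2-TZVP//B3LYP-D3(BJ)/def2-SVP in the gas phase.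

The geometry of the exo transition state can now be set against the product. Between the two substituted carbons the optimised structures have C1-C6 at 1.58 Å at the product end of the path and C1-C6 at 2.56 Å at the transition state. The forecast of 2.40 Å for C1-C6 came out 0.16 Å too short. Between the two methylene ends they have C8-C4 at 1.55 Å at the product end of the path and C8-C4 at 2.26 Å at the transition state. The forecast of 2.15 Å for C8-C4 came out 0.11 Å too short, which counts as a hit.

Distances alone leave open how the electrons have moved. The bond orders are of Wiberg's kind, in the IAO basis and the charges are IAO charges, at B3LYP-D3(BJ)/def2-SVP. For the forming bonds the calculation has a C1-C6 bond order of 0.21 at the transition state and a C8-C4 bond order of 0.33. Both C6-C4 and C1-N7 go from double bonds to single bonds in the product, while C8-N7 is drawn single on both sides. The same transition state has a C6-C4 bond order of 1.58 at the transition state and a C8-N7 bond order of 1.36. Between the molecules, partner A has given up 0.05 e of charge at the transition state, and partner B has taken up 0.05 e of charge at the transition state. On the forming bonds, C1-C6 has covered 23% of the way to its product bond order at the transition state, and C8-C4 has covered 33% of the way to its product bond order. The two forming bonds have made 28% of their change in bond order on average, with a synchronicity of 0.81 at the transition state. The blind forecast that the transition state would be early holds: the transition state is early.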